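In `[CH:5]#[N+:1][NH-:7].CC/[CH:6]=[CH:9]/C>>CC[C@H:6]1[CH:5]=[N:1][NH:7][C@@H:9]1C` the bonds to make are C5-C6 and N7-C9, and the bonds to trade down are C5-N1 and C6-C9. As drawn, from left to right, this step is a 1,3-dipolar cycloaddition of a nitrile imine to an alkene. The nitrile imine `[CH:5]#[N+:1][NH-:7]` is a chain of three heavy atoms. C5 carries one hydrogen and is joined to N1 by a triple bond. N1 carries the formal positive charge and has no hydrogen on it. N7, at the other end of the chain, carries one hydrogen and the formal negative charge. Those two hydrogens are the only substituents on the molecule. The alkene `CC/[CH:6]=[CH:9]/C` is an open chain of five carbons with its double bond between C6 and C9. C6 carries an ethyl group and one hydrogen, C9 carries a methyl group and one hydrogen, and the two alkyl groups are drawn trans across the double bond. This partner has no heteroatom and no formal charge. The two ends of the three-atom chain join the two alkene carbons: C5 bonds to C6, and N7 bonds to C9. C5-N1 drops to a double bond, and C6-C9 drops to a single bond. N1-N7 is drawn as a single bond on both sides of the arrow. Every atom of both partners ends up in the product, and nothing is lost. The product `CC[C@H:6]1[CH:5]=[N:1][NH:7][C@@H:9]1C` is a five-membered ring with no formal charge, and it holds the new bonds C5-C6 and N7-C9. C6 and C9 are now drawn as stereocentres, with the ethyl group on C6 and the methyl group on C9. Counted from the separated molecules; in this class two molecules meet at the saddle point; all at B3LYP-D3(BJ)/def2-SVP in the gas phase, the geometries and harmonic frequencies too. Zero-point energy is what a molecule's vibrations keep at absolute zero; a barrier takes in its change from starting point to saddle point. This reaction's barrier: 6.4 kcal/mol in electronic energy, 7.7 kcal/mol with zero-point energy; the correction is +1.3 kcal/mol. In the 176 reactions counted for this class the median correction is +1.4 kcal/mol, four in five from +0.8 kcal/mol to +1.6 kcal/mol. Among these reactions a correction of +1.4 kcal/mol brought the electronic barrier to the one with zero-point energy, within a margin of 0.6 kcal/mol, in at least four cases in five. For this reaction the sum is 7.8 kcal/mol, the computed barrier 7.7 kcal/mol: a gap of 0.1 kcal/mol, inside the margin.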